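`C[C:1]([CH3:7])=[CH:4][N-:5][N+:3]#[C:10]C1OCCO1`

H7-C10 has to form and H7-C7 has to break in the reaction `C[C:1]([CH3:7])=[CH:4][N-:5][N+:3]#[C:10]C1OCCO1>>C[C:1](=[CH2:7])/[CH:4]=[N:5]\[N:3]=[CH:10]\C1OCCO1`.

The step drawn here, read from left to right, is a [1,6] shift of hydrogen from a methyl group, cis to the dipole on the far carbon of the vinyl group, to the nitrile carbon of an N-vinyl nitrile imine, giving an azine. This shift is one of two rival steps of this nitrile imine, and this calculation does not show it to beat the other, ring closure to a 4H-pyrazole.

What is the reactant? It is `C[C:1]([CH3:7])=[CH:4][N-:5][N+:3]#[C:10]C1OCCO1`, a neutral molecule with two formal charges: negative on N5 and positive on N3. C1 carries two methyl groups, and one of them is C7, which holds H7 among its three hydrogens. C1 is double-bonded to C4, a carbon with one hydrogen, and C4 is joined to N5. N5 is bonded to N3, and N3 is triple-bonded to C10.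

What sits at the carbon that receives the hydrogen? C10 bears a five-membered ring with two oxygen atoms, attached through the ring carbon that lies between the oxygens. C10 holds no hydrogen in the reactant.

What is new in the product `[CH2:7]=[C:1](C)/[CH:4]=[N:5]\[N:3]=[CH:10]\C1OCCO1`? C7 is a methylene end, and C7-C1 rises to a double bond. C1-C4 drops to a single bond, and C4-N5 rises to a double bond. N3-C10 is drawn double, and C10 bears the former H7 beside its ring. Neither nitrogen carries a formal charge.

Gas phase, electronic energies, barriers from the reactant at its lowest located minimum; the geometries come from B3LYP-D3(BJ)/def2-SVP. This step's barrier is 29.1 kcal/mol at M06-2X/def2-TZVP and 27.5 kcal/mol at ωB97M-V/def2-TZVP: it moves by -1.6 kcal/mol. The moves of 99 steps computed alike in its class have the median -1.9 kcal/mol; the middle eight tenths reach from -3.8 kcal/mol to -1.4 kcal/mol: this step lies inside that span. For a next step computed alike, put the ωB97M-V/def2-TZVP barrier at the M06-2X/def2-TZVP barrier plus the class's median, allowance 1.9 kcal/mol: in eight of ten cases or more a counted step stayed within the allowance. Taken as it is, this step's barrier at M06-2X/def2-TZVP misses the one at ωB97M-V/def2-TZVP by 1.6 kcal/mol; after the median is added the sum, 27.2 kcal/mol, stands 0.3 kcal/mol away, within the allowance. This step is itself among the 99 steps counted.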